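For the step `Br[C@@H:4]1[CH:2]=[CH:6][O:5]1>>Br/[CH:4]=[CH:2]\[CH:6]=[O:5]`, which bonds change between the labelled atoms, and how high is the barrier? In the reactant `Br[C@@H:4]1[CH:2]=[CH:6][O:5]1`, C4 bears a bromine atom and a hydrogen atom, and it is the one saturated carbon of the ring. Its two ring neighbours are the oxygen O5 and the alkene carbon C2. C2 and C6 each bear one hydrogen atom and share the ring's double bond, and C6 is also bonded to O5. The step drawn here, read from left to right, is a four-electron ring opening of a 2H-oxete.

The ring of the reactant has four atoms, C4, C2, C6 and O5 in that order, and the molecule carries no formal charge. Bromine and oxygen both stand on C4, which is drawn as a stereocentre with one defined configuration. Bromine is the one substituent on the ring: every other outward position holds hydrogen.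

O5-C4 breaks, and it is the one bond lost in this step. C2-C4 rises to a double bond, C6-C2 drops to a single bond, and O5-C6 rises to a double bond. No new connection appears between atoms that were apart in the reactant, and the bonds to bromine and to hydrogen stay as drawn. The product `[O:5]=[CH:6]/[CH:2]=[CH:4]\Br` is an open chain ending in an aldehyde group at C6, with O5 now a carbonyl oxygen bonded to C6 alone. C4 is now an alkene carbon bearing bromine and hydrogen, with no stereocentre left in the molecule, and the new double bond is drawn with bromine and C6 on the same side.

Electronic energies in the gas phase, barriers from the reactant at its lowest located minimum; both levels on geometries from B3LYP-D3(BJ)/def2-SVP. This step's barrier reads 38.3 kcal/mol at M06-2X/def2-TZVP and 35.2 kcal/mol at ωB97M-V/def2-TZVP, a move by -3.1 kcal/mol. Of its class 206 steps are computed alike: for them that move has a median of -2.7 kcal/mol, and eight of ten lie between -3.1 kcal/mol and -2.3 kcal/mol: this step lies at the lower edge of that span. The barrier at M06-2X/def2-TZVP with the class's median added came within 0.4 kcal/mol of the barrier at ωB97M-V/def2-TZVP in eight of ten or more of these steps: allow for as much on a next step of the class. Tried on this step: 35.6 kcal/mol expected, 35.2 kcal/mol found at ωB97M-V/def2-TZVP: off by 0.4 kcal/mol, inside the allowance.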